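Two methyl groups and one aryl ring sit at the reacting atoms of `COC(=O)c1ccc(/[N:5]=[C:7](\C)[N-:1][N+:2]#[C:3]C)cc1>>COC(=O)c1ccc(-[n:5]2[c:3](C)[n:2][n:1][c:7]2C)cc1`: C3 and C7 each carry a methyl group, and N5 carries a benzene ring with a methyl ester group para to it. As drawn, from left to right, this step is a ring closure of an N-imidoyl nitrile imine to a 4H-1,2,4-triazole. The reactant contains an open chain of five labelled atoms, running N5, C7, N1, N2, C3, in which N5 and C7 share a double bond, C7 and N1 a single bond, N1 and N2 a single bond, and N2 and C3 a triple bond. N1 bears the formal negative charge and N2 the formal positive charge. C3 and N5, the two ends of the chain, share no bond in the reactant. The new bond C3-N5 closes a five-membered ring of three nitrogen atoms and two carbon atoms. C3-N2 drops to a double bond. N1-C7 rises to a double bond. C7-N5 drops to a single bond. C3 has two bonded neighbours in the reactant and three in the product, and N5 has the same two counts. In the product, the aryl-bearing N5 stands between the two methyl-bearing carbons C3 and C7, and the drawing carries no formal charge. As its zero a barrier has the reactant at its lowest located minimum; every barrier here is an electronic energy at B3LYP-D3(BJ)/def2-SVP; no structure was relaxed in a solvent model: each such model acts on the gas-phase geometries as they are. For this step the calculation gives a barrier of 5.3 kcal/mol in the gas phase and of 6.3 kcal/mol in a conductor-like polarizable continuum model of acetonitrile, a shift of +1.0 kcal/mol with the change of medium. Taking the 44 counted steps of the class together, the shifts centre on a median of +0.9 kcal/mol, with eight of ten inside +0.3 kcal/mol to +1.4 kcal/mol; this step belongs to those counted and lies within that span. Should a further step of the class come up, the barrier in the conductor-like model of acetonitrile is estimated as the one in the gas phase plus 0.9 kcal/mol; that estimate has a margin of 0.6 kcal/mol, the farthest that the span runs from its median; that margin is on the change of medium alone; at 0.6 kcal/mol the margin is over half of the median's 0.9 kcal/mol: the rule says which way the barrier shifts rather than how far. This step's barrier by the rule is 5.3 kcal/mol plus 0.9 kcal/mol, which is 6.2 kcal/mol, while the conductor-like model of acetonitrile gives 6.3 kcal/mol, so that 0.1 kcal/mol lies between the two, inside the margin; the barrier in the gas phase, left as it is, lies 1.0 kcal/mol from the value computed in the conductor-like model of acetonitrile.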